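The azine `COC(=O)[c:2]1[n:7][n:9][cH:11][n:5][n:6]1` bears a methyl ester group on C2 and a hydrogen on C11. The alkyne `CC[C:10]#[C:8]C` bears a methyl group on C8 and an ethyl group on C10. The product is `CC[C:10]1=[C:8](C)[C@@:2]2(C(=O)OC)[N:7]=[N:9][C@@H:11]1[N:5]=[N:6]2`. As drawn, from left to right, this step is a Diels-Alder reaction of an azine with an alkyne.

The azine ring has six members, four of them nitrogen atoms and two of them carbon. Its carbons C2 and C11 are not adjacent: N7 and N9 link them on one path, N6 and N5 on the other. Two bonds form, C2-C8 and C11-C10, each joining an azine carbon to an alkyne carbon. The new bond C2-C8 joins the ester-bearing carbon to the methyl-bearing carbon of the alkyne, and the new bond C11-C10 joins the hydrogen-bearing carbon to the ethyl-bearing one. No link between atoms is gone on the product side. C8-C10, a triple bond in the alkyne, is a double bond in the product. N7-N9 and N6-N5 are drawn there as double bonds, and C2-N6, C2-N7, N5-C11 and N9-C11 as single bonds. In the product, C2 has four neighbours: the ester carbon, C8, N6 and N7. C11 has its hydrogen, C10, N5 and N9. These two carbons are the bridgeheads of a bicyclic skeleton, linked by three bridges of two atoms each. The drawing assigns a configuration at C2 and at C11 of the product.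

The energies are electronic, in the gas phase; by reaction energy is meant the difference between the separate, relaxed molecules of the two sides; both levels are run on one set of geometries, from B3LYP-D3(BJ)/def2-SVP. This step's reaction energy reads -29.1 kcal/mol at B3LYP/def2-SVP and -40.4 kcal/mol at B3LYP-D3(BJ)/def2-SVP; that is a shift of -11.3 kcal/mol. In this class, with 182 steps counted, shifts run from -11.0 kcal/mol to -6.9 kcal/mol in eight cases of ten, with a median of -8.8 kcal/mol; among those counted, this step lies under that span. As to a further step of the class, its reaction energy at B3LYP/def2-SVP less 8.8 kcal/mol stands for the one at B3LYP-D3(BJ)/def2-SVP, with a margin of 2.2 kcal/mol, that span's farthest reach from its median; that margin is on the change of level alone. This step by the rule: -29.1 kcal/mol less 8.8 kcal/mol comes to -37.9 kcal/mol; the calculation at B3LYP-D3(BJ)/def2-SVP has -40.4 kcal/mol; the difference, 2.5 kcal/mol, is outside the margin; without the median shift the two values lie 11.3 kcal/mol apart.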